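`C/[N:8]=[N+:7](\C)[N-:1]c1ccc(Br)cc1.Cl[C:2]#[CH:5]`

The ring of atoms in which the bonds change has five atoms at the saddle point of this step: N1, N7 and N8 of one molecule and C2 and C5 of the other, in `C/[N:8]=[N+:7](\C)[N-:1]c1ccc(Br)cc1.Cl[C:2]#[CH:5]>>C[N:8]1[N:7](C)[N:1](c2ccc(Br)cc2)[C:2](Cl)=[CH:5]1`. One molecule, `C/[N:8]=[N+:7](\C)[N-:1]c1ccc(Br)cc1`, is an open chain of three nitrogen atoms. N8 carries a methyl group and is drawn with a double bond to N7. N7 carries a methyl group of its own and the formal positive charge. N1 carries the formal negative charge and a phenyl ring with bromine in the para position, and a single bond joins it to N7. The other molecule, `[CH:5]#[C:2]Cl`, is chloroacetylene: C2 carries the chlorine, C5 carries the hydrogen, and a triple bond joins the two carbons.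

As drawn, from left to right, this step is a 1,3-dipolar cycloaddition of an azimine to an alkyne.

The azimine brings its two end nitrogens, N1 and N8, to the new connections, and the alkyne brings both of its carbons. Two bonds form between the molecules. N8-C5 joins the nitrogen with the methyl group to the carbon with the hydrogen. N1-C2 joins the nitrogen with the bromophenyl group to the carbon with the chlorine. As drawn, no bond breaks. N8-N7 drops to a single bond. C5-C2 is a triple bond in the alkyne and a double bond in the product.

The product, `C[N:8]1[CH:5]=[C:2](Cl)[N:1](c2ccc(Br)cc2)[N:7]1C`, is drawn as a neutral five-membered ring with no formal charges. Going round it, N8 is bonded to N7, N7 to N1, N1 to C2, C2 to C5, and C5 back to N8. Every group stays on the atom that carried it in the reactants. The three ring nitrogens stand in a row and each carries one group: a methyl group on N8, a methyl group on N7, and the bromophenyl group on N1. Of the two ring carbons, C2 carries the chlorine and stands next to N1, and C5 carries the hydrogen and stands next to N8. Among the reacting atoms, N7 is the one that gains no new partner, and a methyl group sits on it between N8 and N1.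

How far a bond has come means the share that it has made of its change in Wiberg bond order between the path's two ends; energies are electronic, at B3LYP-D3(BJ)/def2-SVP, in the gas phase, counted from the complex of the two partners. This step's barrier is 17.8 kcal/mol and its reaction energy -46.7 kcal/mol. The saddle point has N8-C5 at 2.04 Å (bond order 0.39) and N1-C2 at 2.31 Å (bond order 0.25). The 158 steps of its class, computed alike, have a median of 30% for how far the two forming bonds have come at the saddle point, and eight of ten lie between 28% and 32%; here it is 29% on the mean: this step lies at the lower edge of that span, within a point of its end. Halved at the median of their reaction energies, -51.5 kcal/mol, these steps show a median of 29% at the saddle points of the more downhill half and of 30% in the other half: within a point of each other: in this class the two halves do not part; this step is of the less downhill half. Three classes, computed alike and ordered by their median reaction energies, each with that median and, behind it, the median of how far the bonds have come at its saddle points: this step's own class, 158 steps: -51.5 kcal/mol, 30%; 251 steps of the kind a [2+2] cycloaddition of two ketenes to a 4-alkylidene beta-lactone (the diketene type): -30.8 kcal/mol, 33%; 158 steps of the kind a loss of carbon monoxide from a furan-2,3-dione to an alpha-oxoketene: +18.8 kcal/mol, 69%. Eight of ten or more of the steps of this step's class keep within 2 points of its median; allow for as much on a next step of the class.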